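What the forecaster had: the structures, the bonds that change, the level, the medium and the question asked, with none of the calculation's numbers. The step as drawn is `Fc1ccc([N:6]=[N+:1]=[N-:5])cc1.O=C[CH:4]=[CH2:2]>>O=C[C@H:4]1[N:6](c2ccc(F)cc2)[N:1]=[N:5][CH2:2]1`. The step drawn here, read from left to right, is a 1,3-dipolar cycloaddition of an azide to an alkene. Partner A is `[N-:5]=[N+:1]=[N:6]c1ccc(F)cc1`, which bears N1, N5 and N6, and partner B is `[CH2:2]=[CH:4]C=O`, which bears C2 and C4. Reading the drawing: N6 carries the fluorinated aryl ring, N5 is the terminal nitrogen of the azide, C4 carries the aldehyde group and C2 is the methylene end of the alkene. Two bonds form, N6-C4 and N5-C2, and a ring of five atoms closes.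

The forecaster reasoned that the aldehyde group would leave C2 as the more electron-poor alkene carbon. It mistook N5 for the most nucleophilic nitrogen, which in an azide is the substituted one, here N6. On that mistaken premise, the forecaster expected the main interaction to be the azide donating into the vacant orbital of the alkene, concentrated on the N5-C2 pairing. N5-C2 should therefore be fairly short at the transition state, and N6-C4 should still be long. The forecaster guessed a length for each new bond from that reasoning.

For the barrier, the forecaster reasoned that the azide would have to bend from its linear shape and that the alkene would have to start to pyramidalize. Both motions should cost energy, and polarization of both partners should lower that cost. The ring fluorine was thought to trim the nucleophilicity of the azide slightly. The forecaster guessed a barrier from this balance. The forecaster concluded that the transition state would be central, between early and late.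

Now the calculation, starting with the overall form of the path. The path has a single stage. The optimised saddle point has N6-C4 measuring 2.16 Å at the transition state. The forecast of 2.40 Å for N6-C4 proved 0.24 Å too long. The other new bond stands as N5-C2 measuring 2.01 Å. The forecast of 2.05 Å for N5-C2 proved 0.04 Å too long, which counts as a hit. For scale, the finished ring has N6-C4 measuring 1.46 Å at the product end of the path and N5-C2 measuring 1.48 Å.

Next come the electronic measures of the same geometry. Bond orders are Wiberg bond orders in the IAO basis and charges are IAO charges, at B3LYP-D3(BJ)/def2-SVP. The saddle point carries N6-C4 with a bond order of 0.31 at the transition state and N5-C2 with a bond order of 0.45. The bonds of the two starting frameworks appear as N6-N1 with a bond order of 1.41, C4-C2 with a bond order of 1.46 and N5-N1 with a bond order of 2.05. How far have the new bonds come? N6-C4 has covered 32% of the way to its product bond order, and N5-C2 has covered 44% of the way to its product bond order. The two forming bonds have made 38% of their change in bond order on average. The blind forecast that the transition state would be central does not hold: this is an early transition state.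

On to the energies. Unless something else is named, barriers are counted from the separated molecules and given in electronic energy, in the gas phase, at ωB97M-V/def2-TZVP//B3LYP-D3(BJ)/def2-SVP. The step as a whole comes with a -27.2 kcal/mol reaction energy in electronic energy between the separate, relaxed molecules of the two sides at ωB97M-V/def2-TZVP//B3LYP-D3(BJ)/def2-SVP in the gas phase. What does it cost to reach the saddle point? The electronic distortion energy of partner A at B3LYP-D3(BJ)/def2-SVP in the gas phase, 23.2 kcal/mol, is larger than that of partner B, 7.3 kcal/mol. Against those two costs stands an electronic interaction energy of -19.4 kcal/mol between the two distorted partners at the transition state at B3LYP-D3(BJ)/def2-SVP in the gas phase. The 23.2 kcal/mol of electronic energy to distort partner A, the 7.3 kcal/mol of electronic energy to distort partner B and the electronic interaction energy of -19.4 kcal/mol between them add up to the barrier of 11.1 kcal/mol in electronic energy above the separated molecules at B3LYP-D3(BJ)/def2-SVP in the gas phase. For the reference barrier, the calculation gives a 17.7 kcal/mol barrier in electronic energy above the separated molecules at ωB97M-V/def2-TZVP//B3LYP-D3(BJ)/def2-SVP in the gas phase. The blind forecast of 16.5 kcal/mol for the barrier in electronic energy above the separated molecules at ωB97M-V/def2-TZVP//B3LYP-D3(BJ)/def2-SVP in the gas phase proved 1.2 kcal/mol too low, which counts as a hit.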